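The forecaster's first thought on seeing `[H]/N=C/C` and `C=CC(C)(O)O` was that the hydroxyl hydrogen would be handed to the imine nitrogen while the vinyl carbon would be handed to the imine carbon. As drawn, the reaction is `[H]/[N:4]=[CH:2]/C.C=[CH:3][C:6](C)(O)[OH:1]>>C[C:6](O)=[O:1].C=[CH:3][CH:2](C)[NH2:4]`. Two bonds form, C3-C2 and H1-N4, and two bonds break, C6-C3 and O1-H1. The products are `C[C:6](=[O:1])O` and `C=[CH:3][CH:2](C)[NH2:4]`. The reacting atoms C6, O1, H1, N4, C2 and C3 close a ring of six atoms at the transition state.

The forecaster reasoned that the barrier would be raised by the need to break a carbon-carbon sigma bond at an unsaturated carbon. It reasoned that a vinyl group should be a poor carbanion to expel. It thought that the same carbon would have to give up one bond and take on another, so that the allyl-type alternative would not be available. Against this, the forecaster argued that the basic nitrogen should take up the proton readily. The forecaster pictured an iminium-like carbon and an alkoxide-like oxygen that would push the vinyl group out. The second hydroxyl group on C6 was expected to support the developing carbonyl group. From these opposing considerations the forecaster inferred its value for the barrier.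

On geometry, the forecaster expected O1-H1 to be stretched, because it thought the proton transfer would be advanced. The forecaster expected the contact between C3 and C2 to be long, since it judged the carbon transfer to be the hard part. The forecaster concluded that the transition state would be central, with the heavy atoms thought to be partly reorganised.

Bond orders (Wiberg, IAO basis) and IAO charges are ours, at B3LYP-D3(BJ)/def2-SVP on the geometries of the RGD1 data set. The saddle point and the energies are that set's own: electronic energies at B3LYP-D3/TZVP in the gas phase, each side as the set optimised it, each molecule on its own. The set assigned the saddle point to this reaction with a trained classifier, and it reports no path followed from it at a DFT level.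

The geometry of the ring comes before the energies. For the new carbon-carbon contact the optimised saddle point has a C3-C2 distance of 2.07 Å at the transition state, and the forecast of 2.20 Å for C3-C2 came out 0.13 Å too long, which counts as a hit. The carbon-carbon bond that breaks shows a C6-C3 distance of 1.81 Å. On the proton's side of the ring the structure shows an O1-H1 distance of 1.57 Å, paired with an H1-N4 distance of 1.06 Å. Regarding the oxygen-hydrogen separation: the forecast of 1.35 Å for O1-H1 came out 0.22 Å too short.

Bond orders describe the same picture in a second way. For the two forming bonds, the bond order of H1-N4 at the transition state, 0.73, is larger than that of C3-C2, 0.42. For the two breaking bonds, the bond order of O1-H1 at the transition state, 0.16, is smaller than that of C6-C3, 0.63. The two bonds that only change their order stand between single and double, with a bond order of 1.34 for C6-O1 at the transition state and a bond order of 1.38 for C2-N4.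

Expressed as shares of each bond's change between the reactant and product pictures, O1-H1 stands at 81% of its change in bond order, and H1-N4 stands at 79% of its change in bond order. On the carbon side, C3-C2 stands at 43% of its change in bond order, and C6-C3 stands at 35% of its change in bond order. Across the two halves of the ring, at the transition state, H1-N4 is further along than C3-C2, and at the transition state, O1-H1 is further along than C6-C3. What can be said of the four as a group is an average: on average the four forming and breaking bonds stand at 59% of their change in bond order at the transition state. The blind forecast that the transition state would be central holds: the transition state is central.

The energies complete the case. Between the two sides the data set has a -16.8 kcal/mol reaction energy. The back reaction faces a reverse barrier of 57.2 kcal/mol above the separate products. In the forward direction the saddle point gives a barrier above the separate reactants that comes to 40.4 kcal/mol; the blind forecast of 35.0 kcal/mol for the barrier came out 5.4 kcal/mol too low. A second calculation, at the more reliable ωB97M-V/def2-TZVP//B3LYP-D3(BJ)/def2-SVP and with each molecule at its lowest located minimum, gives this step a forward barrier of 48.3 kcal/mol and a reaction energy of -21.8 kcal/mol.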